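`[N:2]1([CH2:3][CH2:5][CH2:6][CH2:4][C@H:7]1[c:1]1onc(-c2c(c(OC)cc(c2)Br)OC)n1)Cc1ccccc1`

A benzyl group sits on N2. An oxadiazole ring sits on C7, joined through its carbon C1. Further out, that oxadiazole bears a phenyl ring with a bromine atom and methoxy groups. Here is the whole molecule: `[N:2]1([CH2:3][CH2:5][CH2:6][CH2:4][C@H:7]1[c:1]1onc(-c2c(c(OC)cc(c2)Br)OC)n1)Cc1ccccc1`.

The moving part is the chain C7-C4-C6-C5-C3-N2. N2 bonds back to C7, and the chain closes into a ring. C7 and N2 are neighbours, each with its own substituent. C4, C6, C5 and C3 are plain methylene carbons. C7 also carries a hydrogen and is a stereocentre. The oxadiazole and the phenyl ring lie outside the moving part and ride along with it.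

What happens here is a piperidine ring leaving its chair.

The drawing leaves the shape open, and start and end look alike on paper. I need numbers from a calculation.

A neural network potential named OrbMol v2 gave both geometries and energies.

So I list my questions. Which chair is the start? Is that chair the lower of the ring's chairs? Where does the ring go from it? What does N2 do along the way? How puckered is the ring at each point? What does the climb cost?

The chair is the one in which C1 on C7 is axial. A chair with an axial group need not be the lower of the ring's two chairs. The ring begins as a chair and ends as a twist-boat.

I look at the nitrogen now. In the chair the total of the bond angles around N2 is about 345°, at the transition state 348°, in the twist-boat about 345°. Then I look at the ring as a whole. At the saddle point the total pucker of the ring comes to 0.55 Å; it is 0.56 Å in the chair and 0.74 Å in the twist-boat.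

The potential aims to copy ωB97M-V/def2-TZVPD.

Now I turn to the energies.

The measure is gas-phase electronic energy, from the starting form.

I read off a barrier of 10.2 kcal/mol.

The barrier rests on one initial conformer.

Counted from the start, the final form is 5.1 kcal/mol higher. The twist-boat then needs 5.1 kcal/mol for the reverse step.

The opposite chair lies beyond this step and was not computed.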